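`C[C:5]([O:6][CH2:7][C:3](c1ccc(C(F)(F)F)cc1)=[CH2:1])=[S:4]`

Bonds to account for: S4-C1 has to be made and O6-C7 has to be broken, in `C[C:5]([O:6][CH2:7][C:3](c1ccc(C(F)(F)F)cc1)=[CH2:1])=[S:4]>>C[C:5](=[O:6])[S:4][CH2:1][C:3](c1ccc(C(F)(F)F)cc1)=[CH2:7]`. The step drawn here, read from left to right, is a [3,3] rearrangement of an O-allylic thiono compound to the S-allylic thiolo compound, drawn as one step.

Left side, `[CH2:1]=[C:3]([CH2:7][O:6][C:5](C)=[S:4])c1ccc(C(F)(F)F)cc1`. C5 is a thiocarbonyl carbon, double-bonded to S4 and single-bonded to O6. O6 links to the methylene carbon C7, C7 is joined to C3, and C3 is double-bonded to C1, a methylene end. Right side, `[CH2:7]=[C:3]([CH2:1][S:4][C:5](C)=[O:6])c1ccc(C(F)(F)F)cc1`. Here C5 is a carbonyl carbon, double-bonded to O6 and single-bonded to S4. S4 links to the methylene carbon C1, C1 is joined to C3, and C3 is double-bonded to C7, the methylene end on this side.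

New on the product side is S4-C1, between the sulfur and a carbon that carries the alkene double bond on the reactant side. Gone is O6-C7, the link between the oxygen and its methylene carbon. Two drawn bonds at C5 change as well: C5-O6 rises to a double bond, and S4-C5 drops to a single bond. Two more change at C3: C7-C3 rises to a double bond, and C3-C1 drops to a single bond.

Substituents at the reacting atoms, for later reference: C5 carries a methyl group. C3 carries a phenyl ring with a trifluoromethyl group para to the point of attachment. C1 and C7 each carry two hydrogens.

One set of geometries, optimised at B3LYP-D3(BJ)/def2-SVP, serves both levels; the energies are electronic, in the gas phase; a reaction energy is the difference between the reactant and the product, each at its lowest located minimum. The reaction energy of this step is -12.5 kcal/mol at M06-2X/def2-TZVP, -13.8 kcal/mol at ωB97M-V/def2-TZVP; the shift is -1.3 kcal/mol. For this class (344 counted steps), the shift has its median at -1.4 kcal/mol; -1.8 kcal/mol to -1.1 kcal/mol holds eight of ten; this step, one of those counted, lies inside that span. As to a further step of the class, take 1.4 kcal/mol off the value at M06-2X/def2-TZVP, and the result estimates that step's reaction energy at ωB97M-V/def2-TZVP, give or take 0.4 kcal/mol (how far that span reaches from its median); the margin tells how well the one level can stand in for the other in this class, not how accurate either is. Applied to this step, the rule turns -12.5 kcal/mol into -13.9 kcal/mol (less 1.4 kcal/mol), where ωB97M-V/def2-TZVP gives -13.8 kcal/mol, 0.1 kcal/mol away, inside the margin.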